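`C[OH:3].[H]/N=[CH:9]\[CH:7]=N/[H]`

On the oxygen O3 of methanol, `C[OH:3]`, sit a methyl group and the hydrogen H3. Its partner, `[H]/N=[CH:9]\[CH:7]=N/[H]`, is a chain of two carbons, C7 and C9, joined by a single bond; each carbon bears one hydrogen and a doubly bonded nitrogen, and each nitrogen bears one hydrogen of its own. The reaction as drawn is `C[OH:3].[H]/N=[CH:9]\[CH:7]=N/[H]>>[H]/N=[CH:9]\[O:3]C.N=[CH2:7]`. In this step, as in every member of its class, a carbon-hydrogen bond forms, a carbon-oxygen bond forms, a carbon-carbon bond breaks and a hydrogen-oxygen bond breaks; the members are steps that start from two molecules, all from a public data set and recomputed here. Membership goes by the changing bonds and by which of them share an atom, not by what else the molecules bear; the largest member has 10 non-hydrogen atoms.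

C7 and C9 carry the same groups as drawn; the labels tell which carbon takes which atom of methanol. Methanol is split at O3-H3, which breaks. The partner is split at C7-C9, which breaks as well, and the two-carbon chain is gone. The two parts of the O3-H3 unit end up on opposite carbons: H3-C7 forms on one side and O3-C9 forms on the other. At the saddle point O3, H3, C7 and C9 form a ring of four atoms. Two molecules come out. In `[H]/N=[CH:9]\[O:3]C`, C9 bears the methoxy group, its own hydrogen and its imine nitrogen. In `[CH2:7]=N`, C7 bears two hydrogens, the former H3 among them, and its imine nitrogen.

The two barriers told here count from the separated molecules; in this class two molecules meet at the saddle point; all at B3LYP-D3(BJ)/def2-SVP in the gas phase, the geometries and harmonic frequencies too. The energy that vibrations keep at absolute zero, the zero-point energy, differs between starting point and saddle point: that difference is added to the electronic barrier. A correction of -3.5 kcal/mol leads from this step's barrier of 72.5 kcal/mol in electronic energy to 69.0 kcal/mol with zero-point energy. Counted over 66 of the class's steps, the correction has a median of -3.2 kcal/mol; the middle four fifths reach from -4.1 kcal/mol to -1.3 kcal/mol; the step told here lies inside that range. A margin of 1.9 kcal/mol around the electronic barrier less 3.2 kcal/mol took in at least four in five of these steps: keep it for a further step. Here: 69.3 kcal/mol with the median correction, 69.0 kcal/mol by the calculation: 0.3 kcal/mol apart, inside the margin. On the same geometries the more reliable ωB97M-V/def2-TZVP gives this step an electronic barrier of 80.7 kcal/mol.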